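`Br[c:2]1[cH:5][cH:4]o[cH:1]1.CS(=O)(=O)[C:8](C)=[CH2:7]>>CS(=O)(=O)[C@:8]1(C)[C@@H:1]2O[C@@H:4]([CH:5]=[C:2]2Br)[CH2:7]1`

`Br[c:2]1[cH:5][cH:4]o[cH:1]1.C[C:8](C=O)=[CH2:7]>>C[C@@:8]1(C=O)[C@@H:1]2O[C@@H:4]([CH:5]=[C:2]2Br)[CH2:7]1`

As drawn, from left to right, either reaction is a Diels-Alder reaction.

The methylsulfonyl member and the formyl member share one diene, the furan `Br[c:2]1[cH:5][cH:4]o[cH:1]1`: a five-membered ring in which the oxygen is bonded to C1 and C4, with C2 carrying bromine and C5 sitting between C2 and C4. The partner in each case is an alkene with a bare methylene end, C7, and a second end, C8, which carries a methyl group. In both reactions two bonds form, C4-C7 and C1-C8, and no bond is drawn as breaking. C7-C8, C2-C1 and C4-C5 each drop to a single bond, and C5-C2 rises to a double bond. The one change sits on C8: the methylsulfonyl member has a methylsulfonyl group there, `[CH2:7]=[C:8](C)S(C)(=O)=O`, and the formyl member has a formyl group, `[CH2:7]=[C:8](C)C=O`. That group is bonded directly to a reacting atom, and C8 gains the new bond to C1. The products are oxygen-bridged bicycles: a six-membered carbon ring of C1, C2, C5, C4, C7 and C8, with the oxygen spanning C1 and C4, and bromine on C2, now double-bonded to C5. C8 ends up as a ring carbon holding the methyl group and the changed group, methylsulfonyl in `C[C@]1(S(C)(=O)=O)C[C@@H]2C=C(Br)[C@H]1O2` and formyl in `C[C@]1(C=O)C[C@@H]2C=C(Br)[C@H]1O2`.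

Electronic energy and the level B3LYP-D3(BJ)/def2-SVP hold for every barrier here; no structure is optimised anew in the solvent model: the geometries are the gas-phase ones; gaps of 1.0 kcal/mol or less are left uncalled; both members' barriers are counted from the separated molecules. The methylsulfonyl member comes to a barrier of 13.0 kcal/mol in the gas phase, the formyl member to one of 16.2 kcal/mol; the methylsulfonyl member's is the lower by 3.2 kcal/mol. For the methylsulfonyl member the barrier in a conductor-like polarizable continuum model of toluene is 13.4 kcal/mol, for the formyl member it is 15.5 kcal/mol, a gap of 2.1 kcal/mol with the methylsulfonyl member as the lower. With the change of medium the methylsulfonyl member's barrier moves by +0.4 kcal/mol and the formyl member's by -0.7 kcal/mol; the gap, the formyl member's barrier less the methylsulfonyl member's, goes from +3.2 kcal/mol to +2.1 kcal/mol: a move of 1.1 kcal/mol. Over 3,493 counted pairs, made of 3,736 reactions of this class, a single barrier moves by a median of 0.4 kcal/mol, the gap of a pair by a median of 0.2 kcal/mol, signs left aside; eight of ten gaps keep within 0.5 kcal/mol; of the 2,041 pairs whose gap is called in the gas phase, the order is kept in the conductor-like model of toluene by 1,891, turned round by none and too close to call for 150; the count holds this pair too. Should a further pair of this class come up, what the gap is in the gas phase serves as the estimate in the conductor-like model of toluene, and 0.5 kcal/mol is what eight of ten keep within; against a gap's 0.2 kcal/mol, a barrier's own median move is 0.4 kcal/mol: twice as much or more; how true the continuum model is lies outside these numbers. This pair's gap moves by 1.1 kcal/mol, beyond the 0.5 kcal/mol that eight of ten keep; the order of the two holds, with the methylsulfonyl member the lower in the gas phase as in the conductor-like model of toluene.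

How often such an estimate holds was counted on some computed cases of the class; for further cases it may hold less often.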